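`CC(=O)OC[CH2:2][C:3](=O)[N:9]=[N+:8]=[N-:4]>>CC(=O)OC[CH2:2][N:9]=[C:3]=O.[N:8]#[N:4]`

`CC(C)(C)O[CH2:2][C:3](=O)[N:9]=[N+:8]=[N-:4]>>CC(C)(C)O[CH2:2][N:9]=[C:3]=O.[N:8]#[N:4]`

The two reactions drawn here belong to one class: read from left to right, each is a Curtius rearrangement.

Both reactions share one reacting core: the carbonyl carbon C3 is bonded to the methylene carbon C2 on one side and to the azide chain N9, N8, N4 on the other, which makes each starting molecule an acyl azide. In the acetoxymethyl member and the tert-butoxy member alike, one bond forms and two break: C2-N9 forms, while C2-C3 and N9-N8 break. C3-N9 rises to a double bond, N8-N4 rises to a triple bond, and C3 keeps its oxygen. The one group that is changed sits directly on C2, the atom that exchanges C3 for N9 as its bonding partner. In the acetoxymethyl member this group is a methylene unit carrying an acetate oxygen; in the tert-butoxy member it is an ether oxygen carrying a tert-butyl group. Neither group has a bond that forms or breaks. The products of each reaction are an isocyanate, with the chain C2, N9, C3 ending in the carbonyl oxygen, and a molecule of dinitrogen made of N8 and N4. The isocyanate of the acetoxymethyl member is `CC(=O)OCCN=C=O`, and that of the tert-butoxy member is `CC(C)(C)OCN=C=O`.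

Either member's barrier starts from the reactant at its lowest located minimum; the geometries come from the gas phase for both media; gaps of 1.0 kcal/mol or less are left uncalled; the kind of energy and the level stay the same throughout: electronic energy, at B3LYP-D3(BJ)/def2-SVP. In the gas phase the calculation gives 36.1 kcal/mol for the acetoxymethyl member and 35.0 kcal/mol for the tert-butoxy member; the tert-butoxy member's is the lower by 1.1 kcal/mol. In a conductor-like polarizable continuum model of toluene one finds a barrier of 35.7 kcal/mol for the acetoxymethyl member and of 34.3 kcal/mol for the tert-butoxy member; between the two lies a gap of 1.4 kcal/mol, the tert-butoxy member being the lower. Going from the gas phase to the conductor-like model of toluene, the barrier of the acetoxymethyl member moves by -0.4 kcal/mol, that of the tert-butoxy member by -0.7 kcal/mol: the gap (the tert-butoxy member's barrier less the acetoxymethyl member's) goes from -1.1 kcal/mol to -1.4 kcal/mol and so moves by 0.3 kcal/mol. Over 238 counted pairs, made of 183 reactions of this class, by size, the median move is 0.8 kcal/mol for a barrier and 0.1 kcal/mol for a gap, and eight gaps of ten move by 0.3 kcal/mol or less; 100 of the pairs have a gap that is called in the gas phase: in the conductor-like model of toluene the order is kept in 91 of these, turned round in none and too close to call in 9; this pair is one of those counted. If a further pair of this class is in question, the estimate of the gap in the conductor-like model of toluene is the gap in the gas phase, to within 0.3 kcal/mol in eight cases of ten; against a gap's 0.1 kcal/mol, a barrier's own median move is 0.8 kcal/mol: twice as much or more; none of these numbers says how accurate the continuum model is. This pair's gap moves by 0.3 kcal/mol, within the allowance of 0.3 kcal/mol; and the order stands: the lower barrier is the tert-butoxy member's in the gas phase and in the conductor-like model of toluene.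

How often such an estimate holds was counted on some computed cases of the class; for further cases it may hold less often.

Outside that comparison, on the same geometries, the more reliable ωB97M-V/def2-TZVP gives gas-phase barriers of 28.1 kcal/mol for the acetoxymethyl member and 28.9 kcal/mol for the tert-butoxy member. By those values the two barriers are too close to rank. In toluene, by the same solvent shifts as above, they become 27.7 kcal/mol for the acetoxymethyl member and 28.2 kcal/mol for the tert-butoxy member, so there the two barriers are too close to rank.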